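From `O[CH2:8][OH:3].O=[C:1]=[O:7]>>O=[C:1]([O:7][CH2:8]O)[OH:3]`, the bonds to make are C1-O3 and C8-O7, and the bond to break is C8-O3. In this step two carbon-oxygen bonds form, a carbon-oxygen bond breaks and a carbon-oxygen double bond becomes a single bond; the steps of its class, steps that start from two molecules, taken from a public data set and computed anew, all share this pattern of bonds between the same elements. For the class it counts which bonds change and which of them share an atom, nothing else in the molecules; no member has more than 10 non-hydrogen atoms.

The first molecule is methanediol: C8 is its only carbon and carries two hydrogens and two hydroxyl groups, with O3 as the oxygen of one of them. The second is carbon dioxide, with C1 between O7 and an unlabelled oxygen, a double bond to each. No formal charge stands on any species as drawn. O3 carries its hydrogen from C8 over to C1. O7 is the oxygen that takes up C8, and C1-O7 drops to a single bond. At the saddle point the reacting atoms C1, O3, C8 and O7 form a ring of four atoms. New in the product is the link from C1 through O7 to C8: C1 now bears three oxygens, with O3 as a hydroxyl group, O7 as the bridge and the unlabelled oxygen on its double bond, and C8 bears O7 and the remaining hydroxyl group.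

Geometries from B3LYP-D3(BJ)/def2-SVP; on them electronic energies in the gas phase, barriers from the separated molecules. Between M06-2X/def2-TZVP and ωB97M-V/def2-TZVP this step's barrier moves by -1.9 kcal/mol: from 65.5 kcal/mol to 63.6 kcal/mol. Eight of ten of the 102 steps of its class computed alike show a move between -3.4 kcal/mol and -1.1 kcal/mol, with a median of -2.1 kcal/mol: this step lies inside that span. Take the barrier at M06-2X/def2-TZVP of a next step computed alike and add the median of its class; the barrier at ωB97M-V/def2-TZVP should lie within 1.3 kcal/mol of that: of the steps counted, eight of ten or more bear that out. Left as it stands, this step's 65.5 kcal/mol at M06-2X/def2-TZVP lies 1.9 kcal/mol from its barrier at ωB97M-V/def2-TZVP; with the median added the sum reads 63.4 kcal/mol and misses by 0.2 kcal/mol: within the allowance. This step is one of the 102 steps counted.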